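In `C[Se][C@H]1C[C@H:4]2[C:3](=O)[O:1][C@@H:5]1[CH:9]=[CH:2]2>>O=[C:3]=[O:1].C[Se][C@H]1C[CH:4]=[CH:2][CH:9]=[CH:5]1`, the bridgehead carbon C5 carries the ester oxygen O1 and stands next to the ring carbon that bears the methylselanyl group, and the bridgehead carbon C4 carries the carbonyl carbon C3 and stands next to a methylene group. The step drawn here, read from left to right, is a retro-Diels-Alder loss of carbon dioxide from the bicyclic adduct of a 2-pyrone and an alkene. The reactant is a bicyclic lactone whose bridgeheads C4 and C5 each bear one hydrogen and are linked by three bridges of two atoms: C3 with O1, the alkene carbons C2 and C9, and the methylene group with the selenium-bearing carbon. C2 is bonded to C4, and C9 to C5. Two bonds break, C4-C3 and C5-O1. C3 and O1 leave as one molecule, carbon dioxide, in which C3 also holds the carbonyl oxygen of the reactant. O1-C3 rises to a double bond. The other product is a cyclohexadiene, with the methylene group bonded to C4 and the selenium-bearing carbon bonded to C5. In this ring C4-C2 rises to a double bond, C9-C5 rises to a double bond, and C2-C9 drops to a single bond. All energies are electronic energies in the gas phase; a reaction energy is the difference between the separate, relaxed molecules of the two sides; one set of geometries, optimised at B3LYP-D3(BJ)/def2-SVP, serves both levels. For this step the calculation gives a reaction energy of -6.5 kcal/mol at B3LYP-D3(BJ)/def2-SVP and of -12.8 kcal/mol at B3LYP-D3(BJ)/def2-TZVP, a shift of -6.3 kcal/mol. In this class, with 384 steps counted, the median shift is -6.7 kcal/mol, with eight of ten between -7.5 kcal/mol and -6.2 kcal/mol; among those counted, this step lies inside that span. As to a further step of the class, the reaction energy at B3LYP-D3(BJ)/def2-TZVP is estimated as the one at B3LYP-D3(BJ)/def2-SVP less 6.7 kcal/mol; the margin is 0.8 kcal/mol, that span's farthest reach from its median; the margin is on the shift between the two levels alone, not on how accurate either level is. Worked on this step, -6.5 kcal/mol less 6.7 kcal/mol makes -13.2 kcal/mol; the value computed at B3LYP-D3(BJ)/def2-TZVP is -12.8 kcal/mol; the difference, 0.4 kcal/mol, is inside the margin. For steps of this kind the more reliable ωB97M-V/def2-TZVP puts the reaction energy about 8 kcal/mol higher than B3LYP-D3(BJ)/def2-TZVP does, which would make it about -5 kcal/mol for this step.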